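`CO[C:9]([CH:2]=[CH2:7])=[CH2:1].C1CC1[C:5](C1CC1)=[S:3]`

Two cyclopropyl groups sit on C5, the carbon of the thiocarbonyl compound `S=C(C1CC1)C1CC1`, and a methoxy group sits on C9, an inner carbon of the diene `C=CC(=C)OC`, in the reaction `CO[C:9]([CH:2]=[CH2:7])=[CH2:1].C1CC1[C:5](C1CC1)=[S:3]>>CO[C:9]1=[CH:2][CH2:7][C:5](C2CC2)(C2CC2)[S:3][CH2:1]1`. As drawn, from left to right, this step is a hetero-Diels-Alder reaction of a diene with a thiocarbonyl compound. The diene is a chain of four carbons, C1, C9, C2 and C7, with the double bonds C9-C1 and C7-C2 joined through the single bond C2-C9. C1 and C7 are its two methylene ends: C1 is attached to the methoxy-bearing C9, and C7 to C2, which carries one hydrogen. The thiocarbonyl compound holds the double bond C5-S3; C5 bears no hydrogen, and S3 is a terminal atom. C7-C5 forms, joining one methylene end to the carbon with the two cyclopropyl groups. C1-S3 forms, joining the other methylene end to the sulfur. C5-S3 drops to a single bond. C7-C2 and C9-C1 each drop to a single bond, and C2-C9 rises to a double bond. The product `CO[C:9]1=[CH:2][CH2:7][C:5](C2CC2)(C2CC2)[S:3][CH2:1]1` has a new six-membered ring holding one sulfur atom. C5 now bears S3, C7 and both cyclopropyl groups, and the methoxy group now stands on a ring double bond. Harmonic frequencies, geometries and energies all come from B3LYP-D3(BJ)/def2-SVP; ideal gases, 1 atm each, 298.15 K; both barriers are heights above the separated molecules; throughout this class two molecules meet at the saddle point. A free energy of activation holds more than the electronic barrier: the changes in zero-point energy and thermal enthalpy, and the entropy change times minus the temperature. On this step a correction of +14.7 kcal/mol links the electronic barrier, 11.8 kcal/mol, to the barrier in free energy, 26.5 kcal/mol. By itself the entropy term is +14.2 kcal/mol: two molecules that moved freely are one unit at the saddle point, and that motion is now vibration. With 148 of the class's steps counted the median correction is +14.7 kcal/mol; four in five range from +13.8 kcal/mol to +15.8 kcal/mol; the step told here lies inside that range. Add 14.7 kcal/mol to a further step's electronic barrier to estimate its barrier in free energy; of the class's counted steps at least four in five lay within the margin, 1.1 kcal/mol. 11.8 kcal/mol plus 14.7 kcal/mol makes 26.5 kcal/mol; computed: 26.5 kcal/mol; the gap, 0.0 kcal/mol, lies inside the margin.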